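Let us start with what stands on the board. `CS(=O)(=O)[C:6]([CH:7]=[CH2:4])=[CH2:5].c1coc(C[CH:8]=[O:1])c1>>CS(=O)(=O)[C:6]1=[CH:7][CH2:4][C@@H:8](Cc2ccco2)[O:1][CH2:5]1` The methylsulfonyl group sits on C6. That carbon also carries the methylene end C5 and the neighbouring C7, and C7 carries the second methylene end, C4. On the other partner, the aldehyde carbon C8 bears O1 and a methylene link to the furan ring.

Two bonds form: C4-C8 and C5-O1. C6-C5 drops to a single bond, C4-C7 drops to a single bond, C8-O1 drops to a single bond, and C7-C6 rises to a double bond. Read around the product, the ring runs C6, C7, C4, C8, O1, C5: six atoms. As drawn, from left to right, this step is a hetero-Diels-Alder reaction of a diene with a heterodienophile.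

This step passes through one saddle point, and we want to know how high it stands. But in which kind of energy do we quote it? And from which zero do we count?

What follows is electronic energy at ωB97M-V/def2-TZVP on geometries from B3LYP-D3(BJ)/def2-SVP in the gas phase, with each barrier counted from the separated molecules, wherever nothing else is named. This step's numbers are for its exo transition state, which lies above the endo one. For this saddle point we get a barrier of 20.3 kcal/mol above the separated molecules, in electronic energy at ωB97M-V/def2-TZVP//B3LYP-D3(BJ)/def2-SVP in the gas phase.

Now let us walk through the kinds of energy, one at a time. The zero-point term comes in, and the step shows a barrier of 22.6 kcal/mol above the separated molecules, in electronic energy with zero-point energy at ωB97M-V/def2-TZVP//B3LYP-D3(BJ)/def2-SVP in the gas phase.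

The enthalpy of activation is the enthalpy of the transition state minus that of the starting molecules, with zero-point and thermal terms included in each. Here the step has a barrier of 21.7 kcal/mol above the separated molecules, in enthalpy at ωB97M-V/def2-TZVP//B3LYP-D3(BJ)/def2-SVP in the gas phase.

Free energy is our next stop, and the harmonic treatment gives a barrier of 36.2 kcal/mol above the separated molecules, in free energy (harmonic, 1 atm) at ωB97M-V/def2-TZVP//B3LYP-D3(BJ)/def2-SVP in the gas phase. Now we give the low modes their own treatment, and the step shows a barrier of 37.2 kcal/mol above the separated molecules, in free energy (low modes after Grimme, 1 atm) at ωB97M-V/def2-TZVP//B3LYP-D3(BJ)/def2-SVP in the gas phase.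

Let us turn to the standard state. The harmonic treatment now gives a barrier of 34.3 kcal/mol above the separated molecules, in free energy (harmonic, 1 M) at ωB97M-V/def2-TZVP//B3LYP-D3(BJ)/def2-SVP in the gas phase. With the low-mode treatment, we have a barrier of 35.3 kcal/mol above the separated molecules, in free energy (low modes after Grimme, 1 M) at ωB97M-V/def2-TZVP//B3LYP-D3(BJ)/def2-SVP in the gas phase.

So far we have counted from the separated molecules. But the two partners also form a complex at the reactant end of the path, and that minimum offers a second zero. Counting from there, the step has a barrier of 25.9 kcal/mol above the complex of the two partners, in electronic energy at ωB97M-V/def2-TZVP//B3LYP-D3(BJ)/def2-SVP in the gas phase. In free energy, the same saddle point stands at a barrier of 30.7 kcal/mol above the complex of the two partners, in free energy (harmonic, 1 M) at ωB97M-V/def2-TZVP//B3LYP-D3(BJ)/def2-SVP in the gas phase.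

How far apart do the two zeros lie? Counted from the complex of the two partners the barrier in electronic energy at B3LYP-D3(BJ)/def2-SVP in the gas phase is 7.3 kcal/mol higher than counted from the separated molecules. The depth of the complex is no sharp number here: in a double-zeta basis close partners borrow each other's basis functions, and that lowers both the complex and the transition state by a few kcal/mol against the separated molecules.

Where does the step lead? We end at the ring on the board.

The step shows a reaction energy that comes to -18.8 kcal/mol between the minima at the two ends of the path, in electronic energy at B3LYP-D3(BJ)/def2-SVP in the gas phase.

The path has a reaction energy that comes to -22.1 kcal/mol between the minima at the two ends of the path, in electronic energy at ωB97M-V/def2-TZVP//B3LYP-D3(BJ)/def2-SVP in the gas phase.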